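`COC(=O)[C:8](C#N)=[N+:4]=[N-:7].CCO[C:5]#[CH:2]`

Which bonds have to be made, and which lose order, among C8, N4, N7, C2 and C5 in `COC(=O)[C:8](C#N)=[N+:4]=[N-:7].CCO[C:5]#[CH:2]>>CCO[C:5]1=[CH:2][C@@:8](C#N)(C(=O)OC)[N:4]=[N:7]1`?

The step drawn here, read from left to right, is a 1,3-dipolar cycloaddition of a diazo compound to an alkyne.

What does the diazo compound bring? In `COC(=O)[C:8](C#N)=[N+:4]=[N-:7]`, carbon C8 bears a cyano group and a methyl ester group and holds no hydrogen. C8 is joined by a double bond to N4. N4 carries the formal positive charge, and N7, at the end of the chain, carries the formal negative charge.

What does the alkyne bring? In `[CH:2]#[C:5]OCC`, C2 and C5 share a triple bond. C5 bears an ethoxy group through its oxygen, and C2 is the terminal carbon, with one hydrogen.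

Which atoms become joined? Two bonds form. C8-C2 forms between the diazo carbon and the alkyne carbon that bears the hydrogen. N7-C5 forms between the terminal nitrogen and the alkyne carbon that bears the ethoxy group. As drawn, no bond breaks outright, and every atom of both molecules stays in the product.

What happens to the bonds already present? C8-N4 drops to a single bond. C2-C5 drops to a double bond. N4-N7 is drawn as a double bond on both sides of the arrow.

What is new in the product? `CCO[C:5]1=[CH:2][C@@:8](C#N)(C(=O)OC)[N:4]=[N:7]1` contains a five-membered ring made of C5, C2, C8, N4 and N7, and it carries no formal charge. C8 is now a stereocentre with four single bonds, bearing the cyano and ester groups inside the ring framework, while C5 bears the ethoxy group and C2 its hydrogen.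

Counted from the separated molecules; in this class two molecules meet at the saddle point; all at B3LYP-D3(BJ)/def2-SVP in the gas phase, the geometries and harmonic frequencies too.

Zero-point energy is what a molecule's vibrations keep at absolute zero; a barrier takes in its change from starting point to saddle point.

A correction of +0.5 kcal/mol leads from 16.9 kcal/mol in electronic energy to 17.4 kcal/mol with zero-point energy.

227 reactions counted for the class: a median correction of +0.8 kcal/mol, four in five between +0.5 kcal/mol and +1.2 kcal/mol.

For a further reaction of the class: its electronic barrier plus 0.8 kcal/mol, margin 0.4 kcal/mol: enough in at least four of five counted reactions.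

Here: 16.9 kcal/mol plus 0.8 kcal/mol makes 17.7 kcal/mol, against 17.4 kcal/mol computed: 0.3 kcal/mol apart, inside the margin.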